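The step under discussion is drawn as `COC(=O)[CH2:7][CH2:2][Se@@:5](C)=[O:1]>>COC(=O)[CH:7]=[CH2:2].C[Se:5][OH:1]`. On the reactant side, C7 carries the methyl ester group, bonded directly through the carbonyl carbon, along with H7, a second hydrogen and C2. C2 is a methylene carbon, and its remaining bond goes to Se5. Se5 bears a methyl group and O1, the oxygen being drawn with a double bond, and the selenium is drawn as a stereocentre. Every atom on both sides is drawn neutral.

The step drawn here, read from left to right, is a selenoxide syn elimination.

The reactant, `COC(=O)[CH2:7][CH2:2][Se@@:5](C)=[O:1]`, is a methyl ester whose chain of two methylene carbons ends at selenium. Two products stand on the right. `[CH2:2]=[CH:7]C(=O)OC` is the unsaturated methyl ester, with C7 and C2 joined by a double bond, C2 a methylene end and the ester group still on C7. `C[Se:5][OH:1]` carries the methyl group on Se5 and a hydroxyl group made of O1 and the former H7.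

Comparing the two sides bond by bond, one new bond appears: H7-O1 forms. Two bonds are lost: H7-C7 breaks, and C2-Se5 breaks. Two other bonds stay in place and change their order: C7-C2 rises to a double bond, and Se5-O1 drops to a single bond. H7 passes from C7 to O1, and the selenium, with its methyl group and O1, leaves C2. Counting hydrogens, C7 has two in the reactant and one in the product, while C2 has two on both sides. O1 begins as a terminal atom on selenium and ends as a bridge between Se5 and H7. At the saddle point the reacting atoms H7, O1, Se5, C2 and C7 form a ring of five atoms.

The hydrogen that moves and the selenium that departs stand on neighbouring carbons, C7 and C2. The ester group sits on the carbon that gives up H7, and in the product it stands directly on the new double bond. C2, the carbon that gives up selenium, bears only hydrogens besides C7 and Se5.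

Counted from the minimum at the reactant end of the path, the energies are electronic, at B3LYP-D3(BJ)/def2-SVP in the gas phase; how far a bond has come is measured by the share made of its change in Wiberg bond order from end to end of the path. The step has a barrier of 14.1 kcal/mol and a reaction energy of -5.1 kcal/mol. At the saddle point H7-O1 measures 1.25 Å (bond order 0.44), H7-C7 measures 1.37 Å (bond order 0.44) and C2-Se5 measures 2.30 Å (bond order 0.59). The 35 steps of its class, computed alike, have a median of 46% for how far the three forming and breaking bonds have come at the saddle point, and eight of ten lie between 44% and 48%; here it is 45% on the mean: this step lies at the lower edge of that span, within a point of its end. Up to a reaction energy of -6.7 kcal/mol, their median, these steps make up the more downhill half, with saddle points at a median of 46%; the other half at 47%: within a point of each other: in this class the two halves do not part; this step is of the less downhill half. Three classes, computed alike and ordered by their median reaction energies, each with that median and, behind it, the median of how far the bonds have come at its saddle points: 123 steps of the kind a 1,3-dipolar cycloaddition of an azomethine ylide to an alkyne: -67.2 kcal/mol, 21%; this step's own class, 35 steps: -6.7 kcal/mol, 46%; 485 steps of the kind a cheletropic loss of sulfur dioxide from a 3-sulfolene to a diene: +1.0 kcal/mol, 54%. In this step's class the bonds have come within 2 points of the class's median in eight of ten or more of the steps: so much to allow for on a next step of the class. At the more reliable ωB97M-V/def2-TZVP the median reaction energy for the cheletropic loss of sulfur dioxide from a 3-sulfolene to a diene would be about +14 kcal/mol in place of +1.0 kcal/mol.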